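`C[Si](C)(C)[C@@H:3]1[C:5](=O)[CH:8]=[C:9]1c1ccncc1`

Four bonds are at issue, C5-C3, C5-C8, C9-C3 and C8-C9, in the reaction `C[Si](C)(C)[C@@H:3]1[C:5](=O)[CH:8]=[C:9]1c1ccncc1>>C[Si](C)(C)/[CH:3]=[C:9](\c1ccncc1)[CH:8]=[C:5]=O`. As drawn, from left to right, this step is an electrocyclic ring opening of a cyclobutenone to a vinylketene. The reactant is built on a four-membered carbon ring that holds a ketone and one carbon-carbon double bond. Going round that ring, the atoms are C3, C5, C8 and C9. C5 is the carbonyl carbon, and its oxygen lies outside the ring. C8 and C9 are the two ends of the ring double bond: C8 bears a hydrogen, and C9 bears a pyridine ring, attached through the carbon opposite the pyridine nitrogen. C3 is the saturated ring atom and the one stereocentre of the reactant; it bears a hydrogen and a trimethylsilyl group, and it is bonded to C5 on one side and to C9 on the other. C5-C3 breaks, and the ring is gone with it. C5-C8 rises to a double bond, C9-C3 rises to a double bond, and C8-C9 drops to a single bond. The product is an open chain with a ketene at one end: C5 now bears its oxygen and C8 through two double bonds, and C3, still carrying its hydrogen and the trimethylsilyl group, is double-bonded to C9. Across that new double bond the trimethylsilyl group stands cis to the pyridine ring and trans to C8, as drawn, and the stereocentre at C3 is gone. Counted from the reactant at its lowest located minimum: electronic energies, gas phase, geometries from B3LYP-D3(BJ)/def2-SVP throughout. From B3LYP/def2-SVP to B3LYP-D3(BJ)/def2-SVP this step's barrier goes from 25.8 kcal/mol to 24.9 kcal/mol: by -0.9 kcal/mol. The 578 steps of its class computed alike show -0.5 kcal/mol in the median for that change, eight of ten between -1.3 kcal/mol and +0.1 kcal/mol: this step lies inside that span. A small median move, -0.5 kcal/mol: on a next step of this class computed alike allow for 0.8 kcal/mol around the barrier at B3LYP/def2-SVP with the median added: so near the sum came to the barrier at B3LYP-D3(BJ)/def2-SVP in eight of ten or more of these steps. This step's own sum, 25.3 kcal/mol, misses its barrier at B3LYP-D3(BJ)/def2-SVP by 0.4 kcal/mol: within the allowance.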